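What is the barrier of this step, and how does its value change with the kind of energy and with the point from which it is counted?

In `CC(=O)O/[CH:1]=[CH:3]/[CH:2]=[CH2:7].C[C:5](C)=[CH:9][N+](=O)[O-]>>CC(=O)O[C@H:1]1[CH:3]=[CH:2][CH2:7][C:5](C)(C)[C@H:9]1[N+](=O)[O-]`, C1 carries the acetoxy group, C9 carries the nitro group, C5 carries two methyl groups and C7 is a methylene end. C7-C5 and C1-C9 form, and a six-membered ring closes. C3-C1, C7-C2 and C5-C9 each drop to a single bond, and C2-C3 rises to a double bond.

As drawn, from left to right, this step is a Diels-Alder reaction.

The acetoxy group at C1 should push electron density into the diene. The nitro group on C9 should pull density out of the dienophile. The forecaster reasoned that this pairing was well matched. It argued that the two methyl groups on C5 would work against it and press on the diene backbone. The forecaster concluded that these methyl groups should raise the barrier. The forecaster reasoned that trading two pi bonds for two sigma bonds should release much energy. It expected the quaternary center at C5 and the lost conjugation of the nitro group with its alkene to trim that gain.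

For the energies, unless something else is named, barriers are counted from the separated molecules and given in electronic energy, in the gas phase, at ωB97M-V/def2-TZVP//B3LYP-D3(BJ)/def2-SVP. The calculation gives a 16.4 kcal/mol barrier at ωB97M-V/def2-TZVP//B3LYP-D3(BJ)/def2-SVP in the gas phase, in electronic energy, above the separated molecules. The blind forecast of 19.0 kcal/mol for the barrier in electronic energy above the separated molecules at ωB97M-V/def2-TZVP//B3LYP-D3(BJ)/def2-SVP in the gas phase lies 2.6 kcal/mol over the calculated value.

Now the kind of energy. Zero-point energy comes in first, with an 18.6 kcal/mol barrier at ωB97M-V/def2-TZVP//B3LYP-D3(BJ)/def2-SVP in the gas phase, in electronic energy with zero-point energy, above the separated molecules. Enthalpy comes next, with a 17.5 kcal/mol barrier at ωB97M-V/def2-TZVP//B3LYP-D3(BJ)/def2-SVP in the gas phase, in enthalpy, above the separated molecules. Free energy then brings a 34.0 kcal/mol barrier at ωB97M-V/def2-TZVP//B3LYP-D3(BJ)/def2-SVP in the gas phase, in free energy (harmonic, 1 atm), above the separated molecules.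

The treatment of low modes after Grimme gives each vibration an entropy between that of a harmonic oscillator and that of a free rotor, the closer to the rotor the softer the vibration, while zero-point energy and enthalpy stay harmonic. This treatment brings a 33.9 kcal/mol barrier at ωB97M-V/def2-TZVP//B3LYP-D3(BJ)/def2-SVP in the gas phase, in free energy (low modes after Grimme, 1 atm), above the separated molecules. A change of standard state brings a 32.2 kcal/mol barrier at ωB97M-V/def2-TZVP//B3LYP-D3(BJ)/def2-SVP in the gas phase, in free energy (harmonic, 1 M), above the separated molecules. Both changes at once bring a 32.0 kcal/mol barrier at ωB97M-V/def2-TZVP//B3LYP-D3(BJ)/def2-SVP in the gas phase, in free energy (low modes after Grimme, 1 M), above the separated molecules.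

Now the starting point of the count, which can also be the complex that the two molecules form. That zero brings a 21.5 kcal/mol barrier at ωB97M-V/def2-TZVP//B3LYP-D3(BJ)/def2-SVP in the gas phase, in electronic energy, above the complex of the two partners. The same zero brings a 27.2 kcal/mol barrier at ωB97M-V/def2-TZVP//B3LYP-D3(BJ)/def2-SVP in the gas phase, in free energy (harmonic, 1 atm), above the complex of the two partners. With the low modes treated as above, the figure is a 25.4 kcal/mol barrier at ωB97M-V/def2-TZVP//B3LYP-D3(BJ)/def2-SVP in the gas phase, in free energy (low modes after Grimme, 1 atm), above the complex of the two partners.

Last comes where the step leads. The step has a -35.2 kcal/mol reaction energy at ωB97M-V/def2-TZVP//B3LYP-D3(BJ)/def2-SVP in the gas phase, in electronic energy, between the minima at the two ends of the path. The path also shows a -28.7 kcal/mol reaction energy at B3LYP-D3(BJ)/def2-SVP in the gas phase, in electronic energy, between the minima at the two ends of the path. The two sides have a -46.8 kcal/mol reaction energy at ωB97M-V/def2-TZVP//B3LYP-D3(BJ)/def2-SVP in the gas phase, in electronic energy, between the separate, relaxed molecules of the two sides. The blind forecast of -32.0 kcal/mol for the reaction energy in electronic energy between the separate, relaxed molecules of the two sides at ωB97M-V/def2-TZVP//B3LYP-D3(BJ)/def2-SVP in the gas phase lies 14.8 kcal/mol over the calculated value.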